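`Cc1c[c:4]([O:8][CH2:10][CH:5]=[CH2:2])[cH:3][cH:1][cH:6]1`

Look with me at the ring of atoms in which the bonds change. Start at O8, go to C10, then C5, then C2, then across to C3, then C4, and back to O8: six atoms. In the reactant `Cc1c[c:4]([O:8][CH2:10][CH:5]=[CH2:2])[cH:3][cH:1][cH:6]1` this chain is open between C2 and C3. O8 hangs on the ring carbon C4, the allyl group runs from C10 through C5 to the terminal methylene C2, and C3 is the ring carbon next to C4 that still carries its hydrogen.

What has to happen to reach `CC1=C[C:4](=[O:8])[C@H:3]([CH2:2][CH:5]=[CH2:10])[CH:1]=[CH:6]1`? C3-C2 forms. O8-C10 breaks. C4-O8 rises to a double bond, and you get a carbonyl group where the ether oxygen was. C10-C5 rises to a double bond, while C5-C2 drops to a single bond; the allyl group has turned end for end, and C10 is now the free terminus. C3 has become a carbon with four single bonds, holding both its hydrogen and the allyl chain.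

At the saddle point the reacting atoms form a ring of six atoms, and its shape is a boat. That geometry, and the minima on both sides of it, were optimised at B3LYP-D3(BJ)/def2-SVP in the gas phase; the other levels are single points on those same structures.

Now the questions you need to carry with you. How high is the barrier at the level of the geometry? How does the number move when another level is applied to these structures? And what does the step cost or return overall?

A convention, before any energy: the level is B3LYP-D3(BJ)/def2-SVP in the gas phase and the energies are given in electronic energy, unless something else is named; a barrier is counted from the reactant at its lowest located minimum. For the climb to the boat saddle point the calculation gives a 37.8 kcal/mol barrier in electronic energy above the reactant at its lowest located minimum at B3LYP-D3(BJ)/def2-SVP in the gas phase. For the balance of the step it gives a reaction energy of 8.8 kcal/mol in electronic energy between the separate, relaxed molecules of the two sides at B3LYP-D3(BJ)/def2-SVP in the gas phase.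

Which level comes next? Take them one after another. The calculation then gives a 48.6 kcal/mol barrier in electronic energy above the reactant at its lowest located minimum at M06-2X/def2-SVP//B3LYP-D3(BJ)/def2-SVP in the gas phase. Set against the starting value, in electronic energy in the gas phase, the change from B3LYP-D3(BJ)/def2-SVP to M06-2X/def2-SVP//B3LYP-D3(BJ)/def2-SVP raises the barrier, counted from the reactant at its lowest located minimum, by 10.8 kcal/mol. The balance of the step comes out as a reaction energy of 11.7 kcal/mol in electronic energy between the separate, relaxed molecules of the two sides at M06-2X/def2-SVP//B3LYP-D3(BJ)/def2-SVP in the gas phase.

And the third level? Here the calculation gives a 46.4 kcal/mol barrier in electronic energy above the reactant at its lowest located minimum at ωB97X-D/def2-SVP//B3LYP-D3(BJ)/def2-SVP in the gas phase, along with a reaction energy of 7.9 kcal/mol in electronic energy between the separate, relaxed molecules of the two sides at ωB97X-D/def2-SVP//B3LYP-D3(BJ)/def2-SVP in the gas phase. As for the shift, in electronic energy in the gas phase, the change from B3LYP-D3(BJ)/def2-SVP to ωB97X-D/def2-SVP//B3LYP-D3(BJ)/def2-SVP raises the barrier, counted from the reactant at its lowest located minimum, by 8.6 kcal/mol.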